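What could be known before any energy was at hand? The forecaster saw the reactant `[CH2:6]=[CH:2]N[C@H:7](O)[C:3](C)=O`, the product `C[C:3](=O)[CH2:6][C@H:2]1N[C@@H:7]1O`, and the list of bonds that change; it saw no number. In the drawn structures the acetyl carbon C3 sits on C7, the carbon that also bears the hydroxyl group and the nitrogen. The nitrogen carries the vinyl group, with C2 next to it and C6 at the end. In the step C7-C3 breaks, C3-C6 forms, and C7-C2 forms, which gives a three-membered ring of C7, the nitrogen and C2.

How high should the barrier be? The forecaster reasoned that a carbon-carbon single bond would have to be given up with no good leaving group and no acid to help. It thought that the small ring of the product would not repay that cost. The forecaster argued that the hydroxyl group and the nitrogen lone pair could steady some positive charge on C7, but it judged that the geometric demands of the shift would remain severe. A costly climb was expected from this.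

How long should the new bonds be at the saddle point? The forecaster pictured C7 and C2 as already close across the nitrogen, and it expected that contact to have contracted a good way toward the ring bond. The acetyl carbon was thought to approach C6 from further off, and that bond was expected to be the longer of the two. As for the position, the forecaster reasoned that a product with a small ring and an acyl shift costing energy should put the transition state late.

What has to be known next is the geometry itself. In the optimised saddle point the reacting atoms form a ring of four atoms, and the ring-closing contact appears as C7-C2 measuring 1.90 Å at the transition state. The forecast of 2.05 Å for C7-C2 came out 0.15 Å too long, which counts as a hit. The bond to the acetyl carbon comes next, with C3-C6 measuring 1.78 Å. On that distance, the forecast of 2.25 Å for C3-C6 came out 0.47 Å too long.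

How far along is each bond? A definition is needed here: by bond order is meant the Wiberg bond order in the IAO basis, by charge the IAO charge, at B3LYP-D3(BJ)/def2-SVP. By that count, C7-C2 has made 30% of its change in bond order at the transition state, and C3-C6 has made 62% of its change in bond order. For the breaking bond, C7-C3 has made 45% of its change in bond order. On average the three forming and breaking bonds stand at 46% of their change in bond order. Regarding the place of the saddle point on the path, the blind forecast that the transition state would be late does not hold: this is a central transition state.

Now the energy can be asked for, and its convention comes with it: what follows is electronic energy at ωB97M-V/def2-TZVP on geometries from B3LYP-D3(BJ)/def2-SVP in the gas phase wherever nothing else is named, with each barrier counted from the minimum at the reactant end of the path. The calculation finds a barrier in electronic energy above the minimum at the reactant end of the path at ωB97M-V/def2-TZVP//B3LYP-D3(BJ)/def2-SVP in the gas phase that comes to 77.8 kcal/mol. The blind forecast of 47.0 kcal/mol for the barrier in electronic energy above the minimum at the reactant end of the path at ωB97M-V/def2-TZVP//B3LYP-D3(BJ)/def2-SVP in the gas phase came out 30.8 kcal/mol too low.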